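Take nothing on trust, and begin at the reactant end of the path, where every bond still stands as drawn in `C[S@@:8](=[O:2])[C:4](C)(Cc1cccnc1)[CH3:9]`. Read it atom by atom. S8 carries a methyl group, the doubly bonded oxygen O2 and the carbon C4. C4 is bonded to S8, to a methyl group, to a methylene group that leads to a six-membered ring with one nitrogen, and to C9, a second methyl carbon that holds H9. In the drawing, O2 sits on sulfur and H9 sits on C9, with S8, C4 and C9 between them.

The reaction as drawn is `C[S@@:8](=[O:2])[C:4](C)(Cc1cccnc1)[CH3:9]>>C[S:8][OH:2].C[C:4](Cc1cccnc1)=[CH2:9]`. As drawn, from left to right, this step is a sulfoxide syn elimination.

Compare the two sides, bond by bond. H9-C9 breaks and C4-S8 breaks. H9-O2 forms, and H9 passes from carbon to oxygen. C9-C4 rises to a double bond, and S8-O2 drops to a single bond. The fragment with S8 leaves carrying O2 and H9, and the fragment with C4 keeps the ring. A drawing lists changes; heights and timing have to come from the calculation. The terms need fixing at this point: the bond orders are of Wiberg's kind, in the IAO basis, and energies are given in electronic energy at B3LYP-D3(BJ)/def2-SVP in the gas phase and a barrier is counted from the minimum at the reactant end of the path, unless something else is named.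

Start with the atom in transit, H9. Pick a point on the climb: how far does H9 stand from O2 there, and how long is C4-S8? Once 25% of the stretch of the path in which the bonds change lies behind, the electronic energy at B3LYP-D3(BJ)/def2-SVP in the gas phase has come to 12.3 kcal/mol above the minimum at the reactant end of the path; H9-O2 measures 1.82 Å (bond order 0.09), H9-C9 measures 1.12 Å (0.86), C4-S8 measures 2.24 Å (0.63).

Now the top of the path. Where does the transition state lie? 55% of the stretch of the path in which the bonds change lies before the transition state. And how high does it stand? The calculation finds a barrier of 22.2 kcal/mol above the minimum at the reactant end of the path, in electronic energy at B3LYP-D3(BJ)/def2-SVP in the gas phase. Beside it stands a barrier of 34.7 kcal/mol above the minimum at the reactant end of the path, in electronic energy at ωB97M-V/def2-TZVP//B3LYP-D3(BJ)/def2-SVP in the gas phase. Does that saddle point lean toward either end? At the transition state the three forming and breaking bonds stand, on average, at 51% of their change in bond order; under 40% counts as early and over 60% as late, so it is central; the per cent of the stretch measures something else, the place on the way.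

Now H9 between its two partners, C9 and O2. Do H9-C9 and H9-O2 change together, or one after the other? Along the path H9-C9 and H9-O2 change together. And at the transition state, is either of the two further along? At the transition state, H9-C9 and H9-O2 are about equally far along. That leaves C4-S8. At what point of the stretch has it come to the middle of its change? C4-S8 has made half of its change by 52% of the stretch of the path in which the bonds change. The path has a single stage.

Check H9 once more, now beside O2, and look at C9 with it. Past the saddle point, how much bond order is left in H9-C9 and in C4-S8? Once 74% of the stretch of the path in which the bonds change lies behind, the electronic energy at B3LYP-D3(BJ)/def2-SVP in the gas phase has come to 12.8 kcal/mol above the minimum at the reactant end of the path; H9-O2 measures 1.00 Å (bond order 0.74), H9-C9 measures 1.74 Å (0.12), C4-S8 measures 2.64 Å (0.12).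

The point at 74% of that stretch is not the path's end: its energy stands 10.0 kcal/mol above the minimum at the product end of the path. The step carries a 2.8 kcal/mol reaction energy between the minima at the two ends of the path, in electronic energy at B3LYP-D3(BJ)/def2-SVP in the gas phase. A basis as small as def2-SVP describes oxidised sulfur poorly. With the geometries unchanged, a better level, ωB97M-V/def2-TZVP, gives this step a reaction energy of +11.2 kcal/mol.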